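`COC(=O)[N-:4][N+:7](C)=[CH2:6].N#CC[CH:3]=[CH2:5]`

The forecaster thought first of the two ends of the three-atom unit, a methylene carbon C6 next to the methylated nitrogen N7, and a nitrogen N4 that bears the formal negative charge and the ester group. Let us draw what we all can see. Partner A is `[CH2:6]=[N+:7](C)[N-:4]C(=O)OC`, which bears N4, C6 and N7, and partner B is `[CH2:5]=[CH:3]CC#N`, which bears C3 and C5. The alkene of partner B has its cyanomethyl group on C3, and C5 is the plain methylene end. The bond C6-C3 forms, the bond N4-C5 forms, and a five-membered ring with two adjacent nitrogens results: `COC(=O)N1C[C@H](CC#N)CN1C`.

Now the reasoning from the structures alone. The forecaster reasoned that the methylene between the cyano group and the alkene insulates the double bond, so that the alkene should count as almost unactivated. It reasoned that the ester group on N4 pushes the filled orbital of the other partner down, so that the leading interaction would be its empty orbital with the filled orbital of the alkene. The forecaster expected the weight of those orbitals on C6 and C3 (probably mistakenly for C3, as the filled orbital of such an alkene is usually larger on the terminal carbon C5), and inferred that the carbon-carbon contact should be the tighter of the two at the saddle point and the nitrogen-carbon contact the longer one. For the barrier, the forecaster argued that the conjugation with the ester group would have to be given up in part, and that this should make the climb from the complex a moderate one. The forecaster concluded that the transition state would be central.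

Let us go through the optimised saddle point, geometry before energy. On the carbon-carbon side we find C6-C3 at 2.28 Å at the transition state; the forecast of 2.20 Å for C6-C3 is 0.08 Å shorter than the calculated value and counts as a hit. The nitrogen end comes with N4-C5 at 2.17 Å. For that distance, the forecast of 2.50 Å for N4-C5 is 0.33 Å longer than the calculated value. The guess that the carbon-carbon contact would be the tighter of the two does not hold: N4-C5 is the shorter one.

Lengths are one measure of progress, and bond orders are another, which needs a convention: by bond order is meant the Wiberg bond order in the IAO basis, by charge the IAO charge, at B3LYP-D3(BJ)/def2-SVP. With that agreed, the bond order of C6-C3 at the transition state, 0.34, and that of N4-C5, 0.33, are about the same. Set against what these bonds become in the ring, the two forming bonds have made 32% of their change in bond order on average at the transition state. The old multiple bonds at the same point show a bond order of 1.41 for C6-N7 and a bond order of 1.55 for C3-C5. As to where the saddle point sits along the way, the blind forecast that the transition state would be central does not hold: this is an early transition state.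

That leaves the height. A word on bookkeeping before we write any energy on the board: barriers are counted from the complex of the two partners; unless something else is named they are given in enthalpy, in the gas phase, at ωB97M-V/def2-TZVP//B3LYP-D3(BJ)/def2-SVP. The far end of the path lies at a -40.9 kcal/mol reaction energy in enthalpy between the minima at the two ends of the path at ωB97M-V/def2-TZVP//B3LYP-D3(BJ)/def2-SVP in the gas phase. For the climb itself the calculation gives a barrier in enthalpy above the complex of the two partners at ωB97M-V/def2-TZVP//B3LYP-D3(BJ)/def2-SVP in the gas phase that comes to 11.9 kcal/mol. The blind forecast of 18.0 kcal/mol for the barrier in enthalpy above the complex of the two partners at ωB97M-V/def2-TZVP//B3LYP-D3(BJ)/def2-SVP in the gas phase lies 6.1 kcal/mol over the calculated value.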